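How high is the barrier for moving the formyl group around this ring, and how far does that barrier differ from one surrounding to another?

Take the drawing: `C[C@:6]1([CH:5]=O)[CH:4]=[CH:8][CH:3]=[C:7]1c1ccc(C(F)(F)F)cc1>>C[C:6]1=[C:7](c2ccc(C(F)(F)F)cc2)[CH:3]=[CH:8][C@@H:4]1[CH:5]=O`. Look at the groups on and beside the reacting atoms. C6 is the saturated ring carbon: it bears a methyl group and the formyl group, whose carbon is C5. Its two ring neighbours carry different groups. C7 bears a phenyl ring with a trifluoromethyl group para to the ring bond, and C4 bears a hydrogen atom. Between them lie C8 and C3, each with one hydrogen, so the ring of five carbons runs C6, C4, C8, C3, C7. The reactant has its two ring double bonds at C4-C8 and C3-C7, joined through C8-C3.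

Now read the product. The methyl group still stands on C6 and the aryl ring on C7, but C5 is now bonded to C4. So the formyl group has moved from C6 to the neighbour with the hydrogen, and C7 stays free of it. C5 keeps its oxygen and its hydrogen. C4 keeps its hydrogen too, and it takes over from C6 as the saturated ring carbon and as the stereocentre. The ring again holds two double bonds, now at C6-C7 and C8-C3, joined through C3-C7, and the first of these carries both the methyl group and the aryl ring. The methyl group, the aryl ring and the trifluoromethyl group come through as drawn. The question is what it costs to carry C5 across from C6 to C4.

Energies are electronic, at B3LYP-D3(BJ)/def2-SVP; the barrier is counted from the minimum at the reactant end of the path; each number in a solvent rests on single points at the gas-phase geometries and is set against the gas phase; 0.5 kcal/mol or less counts as about the same. For this step the calculation finds a barrier of 16.1 kcal/mol in the gas phase. For acetonitrile, the conductor-like model raises the barrier by 0.1 kcal/mol; SMD lowers it by 0.2 kcal/mol: both count as about the same as in the gas phase. For toluene, the conductor-like model leaves the barrier unchanged to the tenth of a kcal/mol; SMD lowers it by 0.4 kcal/mol: both count as about the same as in the gas phase. In the conductor-like model the barrier comes out about the same in acetonitrile and in toluene: 0.1 kcal/mol apart. The charges are IAO charges. The labelled atoms are, as drawn, the ring carbons C3, C4, C6, C7 and C8 and the formyl carbon C5: C5-C4 forms, C5-C6 breaks, C6-C7 rises to a double bond, C8-C3 rises to a double bond, C4-C8 drops to a single bond and C3-C7 drops to a single bond. At the transition state the labelled atoms bear about as much charge, signs aside, as at the reactant end of the path. Of every 100 steps computed alike whose labelled atoms bear about as much charge, signs aside, at the transition state, acetonitrile in the conductor-like model lowers the barrier in 46, leaves it about the same in 36 and raises it in 18: this step is one of the 36 with about the same barrier; in SMD acetonitrile leaves this step's barrier about the same.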